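`C[O:9][C@@:1]1(COC(F)(F)F)[N:7]=[N:3]1`

Two bonds have to break here, C1-N7 and C1-N3, and you can find both in the reaction as drawn: `C[O:9][C@@:1]1(COC(F)(F)F)[N:7]=[N:3]1>>C[O:9][C:1]COC(F)(F)F.[N:7]#[N:3]`. As drawn, from left to right, this step is a loss of dinitrogen from a diazirine to a carbene.

What is the reactant? It is a molecule built on a three-membered ring of C1, N7 and N3, in which N7 and N3 are joined by a double bond and each of them is joined to C1 by a single bond. C1 is the one carbon of the ring, and it has no hydrogen on it. What does it carry instead? Two substituents outside the ring. One is a methoxy group, attached through O9, with a methyl group as the other partner of that oxygen. The other is a methylene group, and that methylene leads on through an ether oxygen to a trifluoromethyl group.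

Now read across the arrow. C1-N7 breaks and C1-N3 breaks, and the drawing shows no new bond between separate fragments. Where do N7 and N3 end up? They leave as one molecule, dinitrogen, in which N7-N3 rises to a triple bond. And C1? It now bears two bonds, one to O9 and one to the methylene carbon, and it is the carbene centre of the second product. O9 is joined to C1 on both sides of the arrow, and the methyl group stays on O9. The chain from the methylene carbon through the ether oxygen to the three fluorines is drawn the same on both sides.

Electronic energies in the gas phase, barriers from the reactant at its lowest located minimum; both levels on geometries from B3LYP-D3(BJ)/def2-SVP. The barrier of this step: 24.3 kcal/mol at B3LYP-D3(BJ)/def2-SVP; 21.0 kcal/mol at B3LYP-D3(BJ)/def2-TZVP; the move, -3.3 kcal/mol. Of its class 56 steps are computed alike: for them that move has a median of -4.4 kcal/mol, and eight of ten lie between -5.3 kcal/mol and -3.3 kcal/mol: this step lies at the upper edge of that span. Add the class's median to a barrier at B3LYP-D3(BJ)/def2-SVP: in eight of ten or more of these steps the sum lay within 1.1 kcal/mol of the barrier at B3LYP-D3(BJ)/def2-TZVP; on a next step of the class allow for as much. For this step the sum is 19.9 kcal/mol and the barrier at B3LYP-D3(BJ)/def2-TZVP 21.0 kcal/mol: 1.1 kcal/mol apart, within the allowance; without the median added the miss is 3.3 kcal/mol; this step is itself among the 56 steps counted.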